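`Clc1nc([n:4][c:7]2c1c(-c1ccccc1)[c:1](-[c:10]1ccccc1)[n:9]2-[c:6]1[c:2](n(C)n([c:3]1=[O:5])-c1ccccc1)[CH3:8])C`

The bond N9-C6 is the part that moves in `Clc1nc([n:4][c:7]2c1c(-c1ccccc1)[c:1](-[c:10]1ccccc1)[n:9]2-[c:6]1[c:2](n(C)n([c:3]1=[O:5])-c1ccccc1)[CH3:8])C`. It joins two ring systems. N9 belongs to the five-membered ring of a fused pair, whose six-membered ring carries a chlorine and a methyl group. C6 belongs to a separate five-membered ring with two bonded nitrogens, one bearing a methyl group and the other a phenyl ring. The step is a biaryl-type turn through the plane. No bond forms or breaks, and start and end carry one drawing. Four ring atoms flank the turning bond, two on each side. Around N9-C6, C2 bears a methyl group, C3 bears a carbonyl oxygen, C1 bears an aryl ring and C7 belongs to a fused ring. The source of the structures and energies is a neural network potential, OrbMol v2. The aryl ring on C1 is a phenyl ring attached through C10, and a second phenyl ring occupies the neighbouring carbon of the same five-membered ring. The fused ring at C7 presents the ring nitrogen N4, and H8 belongs to the methyl group on C2. The potential mimics ωB97M-V with def2-TZVPD.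

The drawing leaves several matters open. Which edge of one ring meets which edge of the other as the two pass through a common plane? How far from that plane do the forms on either side lie? Which atoms come nearest on each edge, and how high is the climb? Does the end lie level with the start?

In the flat form C1 lines up with C3, and C7 with C2. At the saddle point the angle between the two ring planes comes to 8°; it is about 85° in the form it leaves and about 60° in the form it reaches. At the transition state the torsion C1-N9-C6-C2 comes to -163°. Each edge of the passage has its own contact. On the edge where C1 faces C3, the closest contact at the transition state is C10···O5 at 2.60 Å. Where C7 passes C2, N4···H8 closes to 2.38 Å at the transition state. Two further readings complete the shape. N9-C6 moves from 1.41 Å through 1.43 Å at the saddle point to 1.40 Å. The angle C7-N9-C6 moves from 124° through 125° at the saddle to 125°.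

Now the energies. The zero is the first minimum, in gas-phase electronic energy. The passage requires a climb of 22.9 kcal/mol to the saddle point. The path was traced from a single starting conformer. The end lies at 0.6 kcal/mol against the start, which counts as level. The passage with C1 facing C2 was not computed.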